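I start with the reactant, `C[C:3](=[O:7])C(C)(C)[CH:5](N)[OH:9]`. C3 is a ketone carbon: it carries a methyl group and the double bond to O7. C5 carries an amino group, the hydrogen H5 and the hydroxyl oxygen O9, which holds H9. Between C3 and C5 sits one quaternary carbon with two methyl groups.

Now the product, `C[CH:3]([OH:7])C(C)(C)[C:5](N)=[O:9]`. C3 has become an alcohol carbon and C5 an amide carbon. I go through the bonds. C5-H5 breaks and C3-H5 forms. O9-H9 breaks and O7-H9 forms. C5-O9 rises to a double bond. C3-O7 drops to a single bond. Two hydrogens change sides in the same step, one from carbon to carbon, one from oxygen to oxygen. With labels, the whole change is `CC(C)([C:3](C)=[O:7])[CH:5](N)[OH:9]>>CC(C)([CH:3](C)[OH:7])[C:5](N)=[O:9]`.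

At the saddle point the reacting atoms form a ring of six atoms. I count them to be sure: C3, H5, C5, O9, H9, O7. Good.

The saddle point and the minima on both sides were optimised at B3LYP-D3(BJ)/def2-SVP. Every other level is a single point on those geometries.

What do I want to know? How high is the barrier at the level of the geometries? What do the other two levels give for it? How far does each of them differ from the first?

One convention before any energy: what follows is electronic energy at B3LYP-D3(BJ)/def2-SVP in the gas phase wherever nothing else is named, with each barrier counted from the minimum at the reactant end of the path.

I take the barrier at the home level to begin with. The calculation finds a barrier in electronic energy above the minimum at the reactant end of the path at B3LYP-D3(BJ)/def2-SVP in the gas phase that comes to 45.1 kcal/mol.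

Next I keep the basis set and leave off the dispersion term, and the single points yield a barrier in electronic energy above the minimum at the reactant end of the path at B3LYP/def2-SVP//B3LYP-D3(BJ)/def2-SVP in the gas phase that comes to 46.0 kcal/mol.

Then the third level, where I get a barrier in electronic energy above the minimum at the reactant end of the path at ωB97M-V/def2-TZVP//B3LYP-D3(BJ)/def2-SVP in the gas phase that comes to 50.5 kcal/mol.

The reaction energies come next. For the home level I note a reaction energy in electronic energy between the minima at the two ends of the path at B3LYP-D3(BJ)/def2-SVP in the gas phase that comes to -14.6 kcal/mol. The second level has a reaction energy in electronic energy between the minima at the two ends of the path at B3LYP/def2-SVP//B3LYP-D3(BJ)/def2-SVP in the gas phase that comes to -14.6 kcal/mol. The third has a reaction energy in electronic energy between the minima at the two ends of the path at ωB97M-V/def2-TZVP//B3LYP-D3(BJ)/def2-SVP in the gas phase that comes to -13.2 kcal/mol.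

Now the shifts, in the same order of levels. For the second level, in electronic energy in the gas phase, the change from B3LYP-D3(BJ)/def2-SVP to B3LYP/def2-SVP//B3LYP-D3(BJ)/def2-SVP moves the barrier, counted from the minimum at the reactant end of the path, by 0.9 kcal/mol, which counts as about the same. For the third level, in electronic energy in the gas phase, the change from B3LYP-D3(BJ)/def2-SVP to ωB97M-V/def2-TZVP//B3LYP-D3(BJ)/def2-SVP raises the barrier, counted from the minimum at the reactant end of the path, by 5.4 kcal/mol.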